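`C=C[CH:4]=[O:5].C[CH2:9][CH2:2][OH:7]`

The bonds C9-C4, H7-O5, C2-C9 and O7-H7 have to be made and broken in `C=C[CH:4]=[O:5].C[CH2:9][CH2:2][OH:7]>>[O:7]=[CH2:2].C=C[CH:4]([OH:5])[CH2:9]C`. The steps classed with this one are steps that start from two molecules, taken from a public data set and computed anew; they share one pattern of bonds with it: a carbon-carbon bond forms, a hydrogen-oxygen bond forms, a carbon-carbon bond breaks, a hydrogen-oxygen bond breaks, a carbon-oxygen single bond becomes a double bond and a carbon-oxygen double bond becomes a single bond. For the class it counts which bonds change and which of them share an atom, nothing else in the molecules; no member has more than 10 non-hydrogen atoms. What do you have on the left? One molecule is propenal: C4 is the aldehyde carbon, it carries one hydrogen and the vinyl group, and it is double-bonded to O5. The other is propanol, a straight three-carbon alcohol. Its end carbon C2 carries two hydrogens and the hydroxyl oxygen O7, which holds H7, and its middle carbon C9 carries two hydrogens and the terminal methyl group. Where does H7 go? You take it from O7 to O5, so O7-H7 breaks and H7-O5 forms. Where does the carbon chain go? C2-C9 breaks and C9-C4 forms, which hands the ethyl end of the alcohol over to the aldehyde carbon. C2-O7 rises to a double bond, and C4-O5 drops to a single bond. What do you get on the right? You get formaldehyde, built from C2 and O7, and a secondary alcohol in which C4 now bears the ethyl group through C9 and a hydroxyl group made of O5 and the former H7. And at the saddle point? There the reacting atoms form a ring of six atoms. Counted from the separated molecules: electronic energies, gas phase, geometries from B3LYP-D3(BJ)/def2-SVP throughout. +2.2 kcal/mol: by so much this step's barrier moves from M06-2X/def2-TZVP, 68.9 kcal/mol, to ωB97M-V/def2-TZVP, 71.1 kcal/mol. That move has a median of +1.4 kcal/mol in its class (119 steps computed alike) and runs from -0.2 kcal/mol to +2.2 kcal/mol in eight of ten: this step lies at the upper edge of that span. The class's median move, +1.4 kcal/mol, is smaller than the allowance, so it is the allowance that counts; for a next step of this class computed alike, add the class's median to its barrier at M06-2X/def2-TZVP and allow 1.6 kcal/mol either way for the barrier at ωB97M-V/def2-TZVP: of the steps counted, eight of ten or more bear that out. With nothing added this step's barriers at M06-2X/def2-TZVP and at ωB97M-V/def2-TZVP lie 2.2 kcal/mol apart; adding the median gives 70.3 kcal/mol and leaves 0.8 kcal/mol: within the allowance. This step is itself among the 119 steps counted.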